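Which bonds have to be made and broken, between which labelled atoms, in the step `C[Si](C)(C)C/C=[C:4]1/[CH2:8][C:2](=O)[O:7]1>>C[Si](C)(C)CC=[C:4]=[O:7].O=[C:2]=[CH2:8]`? As drawn, from left to right, this step is a [2+2] cycloreversion of a 4-alkylidene beta-lactone to two ketenes. The bonds to be broken are C8-C4 and C2-O7, while the count of new bonds between separate atoms is zero. The reactant `C[Si](C)(C)C/C=[C:4]1/[CH2:8][C:2](=O)[O:7]1` is a lactone with a four-membered ring of C4, C8, C2 and O7. C2 is the carbonyl carbon of that ring, O7 is the ring oxygen, and C8 is a methylene carbon between C2 and C4. C4 carries a double bond out of the ring to an alkene carbon, which bears one hydrogen and a trimethylsilylmethyl group. C8-C2 rises to a double bond. C2 then has double bonds to C8 and to its carbonyl oxygen, in the ketene `C=C=O`. O7-C4 rises to a double bond. C4 then has double bonds to O7 and to the alkene carbon, in the silyl-bearing ketene `C[Si](C)(C)CC=C=O`. Barriers are told in electronic energy, at B3LYP-D3(BJ)/def2-SVP; the zero of every barrier is the reactant at its lowest located minimum; a solvent model enters by single points alone, on the geometries optimised in the gas phase. This step's barrier stands at 48.8 kcal/mol in the gas phase and at 46.4 kcal/mol in a conductor-like polarizable continuum model of toluene; that makes a shift of -2.4 kcal/mol. Taking the 55 counted steps of the class together, the same change of medium shifts the barrier by -2.5 kcal/mol in the median, and by -3.6 kcal/mol to -1.5 kcal/mol in eight of ten; this step belongs to those counted and lies within that span. If a further step of this class is in question, take 2.5 kcal/mol off the value in the gas phase, and the result estimates that step's barrier in the conductor-like model of toluene, in most cases within 1.1 kcal/mol (so far does the span reach from its median); what the margin covers is the shift's spread among the counted steps, not a model's error. With this step's own numbers the rule reads 48.8 kcal/mol less 2.5 kcal/mol, or 46.3 kcal/mol, beside 46.4 kcal/mol computed in the conductor-like model of toluene, and that leaves 0.1 kcal/mol, inside the margin; the barrier in the gas phase, left as it is, lies 2.4 kcal/mol from the value computed in the conductor-like model of toluene.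

How often such an estimate holds was counted on some computed cases of the class; for further cases it may hold less often.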